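I start with what is drawn. The reactant is `[H]/N=[CH:9]\[C:1](=C)/[C:7](C)=[N:4]\C`. C1 sits in the middle: it carries a terminal methylene group, the imine carbon C9 and the carbon C7. C9 bears one hydrogen and is doubly bonded to a nitrogen that itself carries a hydrogen. C7 bears a methyl group and is doubly bonded to N4. N4 bears a methyl group of its own.

Now the product, `[H]/N=[CH:9]\[N:4](C)[C:7](C)=[C:1]=C`. C9 has moved. The bond C9-N4 forms. The bond C1-C9 breaks. C7-C1 rises to a double bond, so C1 ends up as the middle carbon of a cumulated pair of double bonds. C7-N4 drops to a single bond. The reacting atoms C9, C1, C7 and N4 make a ring of four atoms at the transition state. I commit to that picture: one group walks from carbon to nitrogen across a short bridge.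

What would one expect from the structures alone? The forecaster reasoned that the lone pair on N4 should attack C9 and so push the old bond out. It therefore expected the new bond to nitrogen to run ahead of the cleavage at carbon. The forecaster pictured both changes inside a single motion, and it expected no intermediate between them. The forecaster judged that the gain from joining the two nitrogens through C9 should roughly cancel the cost of the cumulated double bonds, so the saddle point should sit in the middle of the path. The forecaster thought that a four-membered ring would make the climb costly, and that the lone pair would soften it somewhat.

Now I walk the path. Two conventions before any value. For energies, unless something else is named, an energy here is an electronic energy at B3LYP-D3(BJ)/def2-SVP in the gas phase, and a barrier is counted from the minimum at the reactant end of the path. For bonding, bond orders are Wiberg bond orders in the IAO basis.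

I stop on the way up and look at the two bonds to C9: at 26% of the stretch of the path in which the bonds change the electronic energy at B3LYP-D3(BJ)/def2-SVP in the gas phase is 64.4 kcal/mol above the minimum at the reactant end of the path, with C9-N4 at 2.42 Å (bond order 0.08), C1-C9 at 1.88 Å (0.70).

Next question: where is the top? The transition state comes at 49% of the stretch of the path in which the bonds change. On its position, the blind forecast that the transition state would be central holds: judged by how far the bond changes have come, the transition state is central.

How high is it? The path's own summit corresponds to a barrier in electronic energy above the minimum at the reactant end of the path at B3LYP-D3(BJ)/def2-SVP in the gas phase that comes to 88.5 kcal/mol. A single-point energy on the same geometry yields a barrier in electronic energy above the minimum at the reactant end of the path at ωB97M-V/def2-TZVP//B3LYP-D3(BJ)/def2-SVP in the gas phase that comes to 92.0 kcal/mol. As to the height, the blind forecast of 38.0 kcal/mol for the barrier in electronic energy above the minimum at the reactant end of the path at B3LYP-D3(BJ)/def2-SVP in the gas phase lies 50.5 kcal/mol under the calculated value.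

Which of the two bonds to C9 has moved further at the top? At the transition state, C9-N4 is less advanced than C1-C9. I check that against the midpoints of each change. C1-C9 reaches half of its change at 35% of the stretch of the path in which the bonds change. C9-N4 reaches half of its change at 63% of that stretch. Turning to the sequence: the blind forecast that C9-N4 would change before C1-C9 along the path does not hold: along the path C9-N4 lags behind C1-C9.

Now the far side. I look again at C9 and its two partners, and the calculation shows that at 76% of the stretch of the path in which the bonds change the electronic energy at B3LYP-D3(BJ)/def2-SVP in the gas phase is 60.7 kcal/mol above the minimum at the reactant end of the path, with C9-N4 at 1.68 Å (bond order 0.81), C1-C9 at 2.53 Å (0.05).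

One thing remains, the form of the profile. The blind forecast that the path would run in one stage holds: the path runs in one stage.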